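Which groups sit on or next to the reacting atoms? The drawn reactions answer that: the methyl member is `C1CC1[C:3]#[N+:4][O-:8].C[C:9]#[CH:5]>>C[c:9]1[c:3](C2CC2)[n:4][o:8][cH:5]1` and the methoxy member is `C1CC1[C:3]#[N+:4][O-:8].CO[C:9]#[CH:5]>>CO[c:9]1[c:3](C2CC2)[n:4][o:8][cH:5]1`. In both, the partner is `[O-:8][N+:4]#[C:3]C1CC1`: C3 bears the cyclopropyl ring, N4 stands next to it and O8 is the terminal oxygen. On the alkyne, C5 bears a hydrogen. The one change is the group on C9, methyl or methoxy. C9 gains a bond, and the change therefore sits directly on a reacting atom. C3-C9 and O8-C5 form, and a ring of five atoms closes.

What would one expect from the structures alone? The forecaster reasoned that C3 would be the electrophilic end of the nitrile oxide and O8 the nucleophilic end. It expected the triple bond to polarize with positive character on C9 and nucleophilic character on C5, and it thought oxygen on C9 would amplify this polarization far more than methyl. The forecaster argued that joining C3 to C9 and O8 to C5 would be a mismatch, mild for methyl and pronounced for methoxy. The methoxy group should also narrow the frontier gap, and the forecaster expected the mismatch to outweigh this general activation. The forecaster concluded that the methyl member would have the lower barrier, and it judged the size of the gap as well.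

Unless something else is named, an energy here is an electronic energy at ωB97M-V/def2-TZVP on geometries from B3LYP-D3(BJ)/def2-SVP in the gas phase and a barrier is counted from the separated molecules. The blind forecast that the methyl member would have the lower barrier does not hold: the barrier in electronic energy above the separated molecules at ωB97M-V/def2-TZVP//B3LYP-D3(BJ)/def2-SVP in the gas phase for the methoxy member, 15.0 kcal/mol, is lower than that for the methyl member, 16.3 kcal/mol. Concerning the size of the gap, the blind forecast of 1.5 kcal/mol for the gap by which the methyl member would lie below the other, both barriers taken in electronic energy above the separated molecules at ωB97M-V/def2-TZVP//B3LYP-D3(BJ)/def2-SVP in the gas phase, came out 2.8 kcal/mol too large.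

What, then, does the change on C9 do to the barrier? The barrier in electronic energy above the separated molecules at ωB97M-V/def2-TZVP//B3LYP-D3(BJ)/def2-SVP in the gas phase of the methoxy member lies 1.3 kcal/mol below that of the methyl member.

A sceptic next wants to look inside the transition states, one forming bond at a time. For these bonds, by bond order is meant the Wiberg bond order in the IAO basis, at B3LYP-D3(BJ)/def2-SVP. C3-C9 forms on the changed atom, and O8-C5 forms at the other alkyne carbon. Does either bond run ahead in the methyl member? At the transition state of the methyl member, C3-C9 and O8-C5 are about equally far along. And how do the two members compare? The two members are about the same in the mean share of their change in bond order that the two forming bonds have made, the share of its change in bond order that C3-C9 has made, the share of its change in bond order that O8-C5 has made and the synchronicity, all at the transition state. Where on the path do the saddle points sit? The transition state is early in both members.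

Where does the step end once the ring is closed? The reaction energy in electronic energy between the separate, relaxed molecules of the two sides at ωB97M-V/def2-TZVP//B3LYP-D3(BJ)/def2-SVP in the gas phase for the methoxy member, -87.6 kcal/mol, is lower than that for the methyl member, -82.1 kcal/mol.

And the barriers at the level that supplied the geometries? The barrier in electronic energy above the separated molecules at B3LYP-D3(BJ)/def2-SVP in the gas phase for the methoxy member, 10.8 kcal/mol, is lower than that for the methyl member, 12.3 kcal/mol.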